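`C[N-:5][N+:2](=[C:8](C)C)[CH3:7]`

C7-N5 has to be made and C7-N2 has to be broken; the whole step as drawn is `C[N-:5][N+:2](=[C:8](C)C)[CH3:7]>>C[N:5]([N:2]=[C:8](C)C)[CH3:7]`. A class means here the same pattern of bonds that form, break or change their order, between the same elements; its members are steps of two public data sets, computed anew.

The reactant is an azomethine imine, an open chain with no ring anywhere. Its backbone runs from N5 through N2 to C8. N5 carries one methyl group and the formal negative charge. N2 carries the formal positive charge and has three neighbours: N5, the methyl carbon C7, and C8, which it meets through a drawn double bond. C8 is the end of the backbone and bears two methyl groups, so there is no hydrogen on it. C7 has three hydrogens and one bond to a heavy atom, the bond to N2. That makes the step a shift of one methyl group between two neighbouring nitrogens, with the methyl carbon as the atom that changes partners. The nitrogen-nitrogen link is drawn single on both sides of the arrow, and C8-N2 is drawn double on both sides. The methyl group already on N5 and the two methyl groups on C8 keep their bonds as drawn, and every hydrogen stays on its carbon. Reactant and product are isomers, each with five carbons, two nitrogens and twelve hydrogens, and each neutral overall. The product is a hydrazone whose new bond is C7-N5: N5 now bears two methyl groups and N2, while N2 bears N5 and C8 alone, and both nitrogens are free of formal charge.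

Both barriers are electronic energies in the gas phase, counted from the minimum at the reactant end of the path, on geometries from B3LYP-D3(BJ)/def2-SVP. Between M06-2X/def2-TZVP and ωB97M-V/def2-TZVP this step's barrier moves by -1.8 kcal/mol: from 60.4 kcal/mol to 58.6 kcal/mol. For that change the class's median is -0.1 kcal/mol over 59 steps computed alike; eight of ten lie between -1.8 kcal/mol and +0.6 kcal/mol; this step lies at the lower edge of that span. The class's median move, -0.1 kcal/mol, is small: what counts on a next step of this class computed alike is the allowance: the barrier at M06-2X/def2-TZVP with the median added came within 1.7 kcal/mol of the barrier at ωB97M-V/def2-TZVP in eight of ten or more of these steps. For this step too the sum came within the allowance: 60.3 kcal/mol, 1.7 kcal/mol from its barrier at ωB97M-V/def2-TZVP; taken as it is, the barrier at M06-2X/def2-TZVP misses that at ωB97M-V/def2-TZVP by 1.8 kcal/mol; this step is itself among the 59 steps counted.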